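At the top of this step's path, how far has each reacting bond come? Nothing can be said before the structures are on the table. The step as drawn is `Fc1c(F)c(F)c(N=[C:6]=[N:5]c2c(F)c(F)c(F)c(F)c2F)c(F)c1F.[O:7]=[CH:8][OH:2]>>Fc1c(F)c(F)c(/N=[C:6](/[NH:5]c2c(F)c(F)c(F)c(F)c2F)[O:7][CH:8]=[O:2])c(F)c1F`. As drawn, from left to right, this step is an addition of a carboxylic acid to a carbodiimide over a ring of six, giving the O-acylisourea. Here partner A is `Fc1c(F)c(F)c(N=[C:6]=[N:5]c2c(F)c(F)c(F)c(F)c2F)c(F)c1F`, which bears N5 and C6, and partner B is `[O:7]=[CH:8][OH:2]`, which bears O2, H2, O7 and C8.

Read the drawing with care. Each nitrogen of partner A carries a benzene ring with five fluorine atoms, and C6 sits between the two nitrogens, doubly bonded to both. In partner B, O7 is the doubly bonded oxygen on C8, and O2 is the oxygen that carries H2. Two bonds form, N5-H2 and C6-O7, and one breaks, O2-H2. The drawing also demands a shift among the remaining bonds: N5-C6 drops to a single bond, O7-C8 drops to a single bond, and C8-O2 rises to a double bond. So several questions stand open. How far has each of the three bonds got at the saddle point? Which motion carries the system across it? Which partner gives electrons? And what is the price?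

Lengths come next. The optimised saddle point has N5-H2 at 1.32 Å and C6-O7 at 1.85 Å and O2-H2 at 1.17 Å at the transition state. For scale, the ends of the path have O2-H2 at 0.99 Å at the reactant end of the path, N5-H2 at 1.02 Å at the product end of the path and C6-O7 at 1.39 Å. A common scale for all three comes from bond orders, and by bond order is meant the Wiberg bond order in the IAO basis, by charge the IAO charge, at B3LYP-D3(BJ)/def2-SVP. The bond order of N5-H2 at the transition state, 0.40, and that of C6-O7, 0.40, are about the same, and the bond being broken has a bond order of 0.46 for O2-H2 at the transition state. Counted as progress, on average the three forming and breaking bonds stand at 43% of their change in bond order. N5-H2, C6-O7 and O2-H2 are about equally far along at the transition state, and this is a central transition state. The path has a single stage.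

What moves at the saddle point? The structure has a single imaginary frequency of 1015i cm-1. Of the stretching of the three forming and breaking bonds in the imaginary mode, N5-H2 makes up 52%, and of the stretching of the three forming and breaking bonds in the imaginary mode, O2-H2 makes up 46%. Of the stretching of the three forming and breaking bonds in the imaginary mode, C6-O7 makes up 2%. Does the hydrogen leave O2 in pace with its arrival at N5? Along the path N5-H2 and O2-H2 change together.

Which partner gives electrons? Partner B has given up 0.05 e of charge at the transition state, and partner A has taken up 0.05 e of charge at the transition state. Among the frontier orbitals, the gap from the HOMO of partner A to the LUMO of partner B at B3LYP-D3(BJ)/def2-SVP, 6.9 eV, is larger than the gap from the HOMO of partner B to the LUMO of partner A at B3LYP-D3(BJ)/def2-SVP, 6.2 eV.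

Now the price. For the energies, unless the sentence names something else, read every energy as free energy (harmonic, 1 M) at B3LYP-D3(BJ)/def2-TZVP on geometries from B3LYP-D3(BJ)/def2-SVP in the gas phase and every barrier as measured from the separated molecules. The calculation gives a 21.5 kcal/mol barrier at B3LYP-D3(BJ)/def2-TZVP//B3LYP-D3(BJ)/def2-SVP in the gas phase, in free energy (harmonic, 1 M), above the separated molecules. What does bending each partner into shape cost, and what comes back from their contact? The 24.1 kcal/mol of electronic energy to distort partner A, the 19.2 kcal/mol of electronic energy to distort partner B and the electronic interaction energy of -37.8 kcal/mol between them add up to the barrier of 5.5 kcal/mol in electronic energy above the separated molecules at B3LYP-D3(BJ)/def2-SVP in the gas phase. Where does the step end? The computed balance of the step is a 1.5 kcal/mol reaction energy at B3LYP-D3(BJ)/def2-TZVP//B3LYP-D3(BJ)/def2-SVP in the gas phase, in free energy (harmonic, 1 M), between the separate, relaxed molecules of the two sides. For steps of this kind ωB97M-V/def2-TZVP puts the reaction energy about 4 kcal/mol lower than B3LYP-D3(BJ)/def2-TZVP does, which would make it about -2 kcal/mol in free energy for this step. In free energy the step is therefore downhill, not uphill.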